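For the step `CC(=O)[C:6]#[N+:2][O-:9].C/[CH:1]=[CH:7]/C(F)(F)F>>CC(=O)[C:6]1=[N:2][O:9][C@H:7](C(F)(F)F)[C@H:1]1C`, which bonds change between which atoms, and what correction links its reaction energy in two kinds of energy? The ring of atoms in which the bonds change holds five atoms: C6, N2, O9, C7 and C1. The step drawn here, read from left to right, is a 1,3-dipolar cycloaddition of a nitrile oxide to an alkene. The left side has two separate molecules. The nitrile oxide `CC(=O)[C:6]#[N+:2][O-:9]` has a triple bond C6-N2, a formal positive charge on N2 and a formal negative charge on O9, and an acetyl group sits on C6. The alkene `C/[CH:1]=[CH:7]/C(F)(F)F` has a double bond C1-C7, drawn trans, with a methyl group on C1 and a trifluoromethyl group on C7; each of these two carbons also carries one hydrogen. The right side has one molecule, the isoxazoline `CC(=O)[C:6]1=[N:2][O:9][C@H:7](C(F)(F)F)[C@H:1]1C`. Two bonds are new on this side, C6-C1 and O9-C7. C6-N2 becomes a double bond, and C1-C7 drops to a single bond. The formal charges on N2 and O9 are gone from the product. C7 and C1 are stereocentres there, each drawn with a defined configuration. Each reaction energy is the difference between the separate, relaxed molecules of the two sides: what the product side has, less what the reactant side has; in this class two molecules become one; geometries, harmonic frequencies and energies are all computed at B3LYP-D3(BJ)/def2-SVP in the gas phase. This step's reaction energy: -46.0 kcal/mol in electronic energy, -42.0 kcal/mol with zero-point energy; the correction is +4.0 kcal/mol. Every vibration keeps some energy even at absolute zero, its zero-point energy; where two molecules join, part of their translation and rotation turns into new vibrations, which add to the product side's zero-point energy. Leaving the class aside and counting all 22,029 computed steps in which two molecules become one, none larger than 28 non-hydrogen atoms, the median correction is +4.5 kcal/mol, four in five from +3.4 kcal/mol to +5.6 kcal/mol; for a similar step of a class not counted here: add 4.5 kcal/mol to its electronic reaction energy; margin 1.1 kcal/mol. That margin comes from the classes counted, most of them cycloadditions, and holds less often outside them. +3.8 kcal/mol is the median correction of 1,539 counted steps of this one class; four in five of them lie from +3.0 kcal/mol to +4.6 kcal/mol; this step lies inside that range. To estimate the reaction energy with zero-point energy of a further step of this class, add 3.8 kcal/mol to its electronic reaction energy and allow 0.8 kcal/mol, as far as that range reaches from the median; such a margin covers the correction alone and says nothing of how accurate either reaction energy is. Here the rule by the count of molecules yields -41.5 kcal/mol and the calculation -42.0 kcal/mol: a gap of 0.5 kcal/mol, inside that rule's margin of 1.1 kcal/mol. By the class's median, -46.0 kcal/mol plus 3.8 kcal/mol, the estimate for this step is -42.2 kcal/mol: a gap of 0.2 kcal/mol to the computed -42.0 kcal/mol, inside the class's margin of 0.8 kcal/mol; of the two the class's rule lands nearer.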